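`COc1ccc([N+:7]([BH3-:5])=[CH2:3])cc1`

The one change sits on N7: a 4-methoxyphenyl group in `[BH3-:5][N+:7](=[CH2:3])c1ccc(OC)cc1`, a cyclopropyl group in `[BH3-:5][N+:7](=[CH2:3])C1CC1`. Everything else is identical. N7 carries a formal positive charge and holds B5, a boron with three hydrogens and a formal negative charge, and C3, a methylene end tied to N7 by a double bond. The step as drawn for the 4-methoxyphenyl member is `COc1ccc([N+:7]([BH3-:5])=[CH2:3])cc1>>COc1ccc([N:7]([BH2:5])[CH3:3])cc1`, and the cyclopropyl member carries the same labels. H5 leaves B5 and lands on C3. So B5-H5 breaks, H5-C3 forms, and C3-N7 drops to a single bond.

N7 is the atom between C3 and B5, and no bond to N7 forms or breaks in the drawing. The varied group therefore stands next to the two atoms that trade H5, and on neither of them. What is open: how high is the barrier with each group on N7? At the saddle point, how far is H5 from C3 and from B5 in each member? Where does each step end?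

Start with the barrier. What follows is electronic energy at ωB97M-V/def2-TZVP on geometries from B3LYP-D3(BJ)/def2-SVP in the gas phase, with each barrier counted from the reactant at its lowest located minimum, wherever nothing else is named. For this pair, going from the 4-methoxyphenyl member to the cyclopropyl member raises the barrier in electronic energy above the reactant at its lowest located minimum at ωB97M-V/def2-TZVP//B3LYP-D3(BJ)/def2-SVP in the gas phase by 1.8 kcal/mol, from 27.5 kcal/mol to 29.3 kcal/mol.

Now the saddle point of each member. Bond orders are Wiberg bond orders in the IAO basis, at B3LYP-D3(BJ)/def2-SVP. The new bond comes up for inspection here, with C3 the atom that takes H5: how close has H5 come to C3 in each member? H5-C3 at the transition state of the 4-methoxyphenyl member, 1.98 Å, is shorter than that bond at the transition state of the cyclopropyl member, 2.03 Å. Next come the bond that breaks, B5-H5, and the progress of both bonds in bond order: the two members are about the same in the B5-H5 distance, the share of its change in bond order that H5-C3 has made and the share of its change in bond order that B5-H5 has made, all at the transition state. Where on the path does each saddle point stand? The transition state is early in both members.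

Then the far end of the step, `[BH2:5][N:7]([CH3:3])c1ccc(OC)cc1` and `[BH2:5][N:7]([CH3:3])C1CC1`. In each product N7 holds the varied group, a methyl carbon C3, and B5 with its two remaining hydrogens. How do the two reaction energies compare? The reaction energy in electronic energy between the reactant and the product, each at its lowest located minimum at ωB97M-V/def2-TZVP//B3LYP-D3(BJ)/def2-SVP in the gas phase for the 4-methoxyphenyl member, -31.0 kcal/mol, and that for the cyclopropyl member, -30.1 kcal/mol, are about the same.

One last look at the barriers, now at the level used for the geometries. The barrier in electronic energy above the reactant at its lowest located minimum at B3LYP-D3(BJ)/def2-SVP in the gas phase for the 4-methoxyphenyl member, 28.0 kcal/mol, is lower than that for the cyclopropyl member, 31.1 kcal/mol.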